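Which bonds have to be made and broken in `CC(C)/[C:3](C)=[S+:4]/[O-:8].FC(F)(F)[C:2]#[CH:7]>>CC(C)[C@:3]1(C)[S:4][O:8][CH:7]=[C:2]1C(F)(F)F`? Two bonds form, C3-C2 and O8-C7. C3-S4, a double bond as drawn, drops to a single bond. C2-C7, a triple bond as drawn, is a double bond in the product. No bond is drawn as breaking outright, and every atom of both partners stays in the product.

What do the two partners bring? In the sulfur-bearing partner, `C/[C:3](=[S+:4]\[O-:8])C(C)C`, C3 carries a methyl group and an isopropyl group and is double-bonded to S4. S4 bears a positive formal charge and O8 a negative one, and the two charges cancel over the neutral molecule. C3, S4 and O8 make a chain of three atoms, with C3 and O8 as its ends. The other partner, `[CH:7]#[C:2]C(F)(F)F`, is an alkyne with two different ends: C7 carries the hydrogen and C2 carries the trifluoromethyl group.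

Which end meets which? C3 joins C2, the carbon with the trifluoromethyl group, and O8 joins C7, the carbon with the hydrogen. C3 then carries four different groups: the methyl group, the isopropyl group, S4 and C2. The product is drawn with one configuration at this centre.

What does the product look like? Its ring has five atoms as drawn, in the sequence C3, S4, O8, C7, C2. S4 and O8 stand side by side in it, C7 and C2 keep a double bond between them, and the formal charges of the sulfur-bearing partner are gone.

What stands between the two ends of the path? Both new bonds belong to the same step, and at the saddle point the reacting atoms form a ring of five atoms. How high is the climb to it?

Energies are electronic, at B3LYP-D3(BJ)/def2-SVP; the barrier is counted from the complex of the two partners; each number in a solvent rests on single points at the gas-phase geometries and is set against the gas phase; 0.5 kcal/mol or less counts as about the same.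

The calculation finds a barrier of 17.8 kcal/mol in the gas phase.

The conductor-like model raises the barrier by 0.8 kcal/mol in acetonitrile and raises it by 0.4 kcal/mol in toluene: the second counts as about the same as in the gas phase.

SMD raises the barrier by 0.3 kcal/mol in acetonitrile and raises it by 0.1 kcal/mol in toluene: both count as about the same as in the gas phase.

The conductor-like model and SMD lie within 0.5 kcal/mol of each other in the barrier, for each solvent.

Charges are IAO charges.

The labelled atoms are C3, S4 and O8 of the sulfur-bearing partner and C2 and C7 of the alkyne: at them C3-C2 and O8-C7 form, C3-S4 drops to a single bond, C2-C7 goes from triple to double, and S4-O8 is drawn single on both sides.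

At the transition state the labelled atoms bear 0.37 e less charge, signs aside, than at the reactant end of the path.

Of every 100 steps computed alike whose labelled atoms bear over 0.10 e less charge, signs aside, at the transition state, acetonitrile in the conductor-like model lowers the barrier in 31, leaves it about the same in 36 and raises it in 33: this step is one of the 33 with the higher barrier; in SMD acetonitrile leaves this step's barrier about the same. Oxidised sulfur needs a larger basis than def2-SVP. With the geometries unchanged, a better level, ωB97M-V/def2-TZVP, gives this step a gas-phase barrier of 25.0 kcal/mol.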